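You asked: when the ring of `C[C:7]1=[C:6](C)[C@@H:5](Cc2ccccc2)[C:3]1=O` opens, how high is the barrier to the E-alkene and how high is the one to the Z-alkene?

Let us start with what the drawing shows. The ring has four atoms: C3, C5, C6 and C7. C3 is the carbonyl carbon, and it is joined to both C5 and C7. C5 carries one hydrogen and a benzyl group. C6 and C7 each carry a methyl group, and the ring's double bond runs between them.

Now the bonds. C3-C5 breaks. C3-C7 rises to a double bond, which gives the ketene end. C6-C5 rises to a double bond, and C7-C6 drops to a single bond. Both paths share these four changes. They part at the new double bond between C6 and C5. One path gives the E-alkene, `C[C:7]1=[C:6](C)[C@@H:5](Cc2ccccc2)[C:3]1=O>>C[C:7](/[C:6](C)=[CH:5]/Cc1ccccc1)=[C:3]=O`, with the benzyl group trans to C7 across that bond. The other gives the Z-alkene, `C[C:7]1=[C:6](C)[C@@H:5](Cc2ccccc2)[C:3]1=O>>C[C:7](/[C:6](C)=[CH:5]\Cc1ccccc1)=[C:3]=O`, with the benzyl group cis to C7.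

From the structures alone, the forecaster reasoned that the two paths would differ only in the sense of rotation at C5. The benzyl group would swing outward, away from C3, on the way to the E-alkene; it would swing inward toward C3 and the oxygen on the way to the Z-alkene. The forecaster argued that the outward route would push the filled carbon-carbon bond of the benzyl group away from the filled region of the breaking bond and the carbonyl. The inward route should drive the benzyl methylene toward the oxygen and C3 at an added energy cost. The forecaster thought that the hydrogen on C5 would rotate inward on the E-alkene path with nothing opposing it. The forecaster reasoned that the linear ketene end would temper the penalty of the inward route. The forecaster expected that the E-alkene path would have the lower barrier, and it guessed a size for the gap.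

What follows is electronic energy at ωB97M-V/def2-TZVP on geometries from B3LYP-D3(BJ)/def2-SVP in the gas phase wherever nothing else is named, with each barrier counted from the reactant at its lowest located minimum. The blind forecast that the E-alkene path would have the lower barrier holds: the barrier in electronic energy above the reactant at its lowest located minimum at ωB97M-V/def2-TZVP//B3LYP-D3(BJ)/def2-SVP in the gas phase on the Z-alkene path, 33.9 kcal/mol, is higher than that on the E-alkene path, 30.9 kcal/mol. On the size of the gap, the blind forecast of 4.0 kcal/mol for the gap by which the E-alkene path would lie below the other, both barriers taken in electronic energy above the reactant at its lowest located minimum at ωB97M-V/def2-TZVP//B3LYP-D3(BJ)/def2-SVP in the gas phase, came out 1.0 kcal/mol too large, which counts as a hit.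

Set side by side in the calculation, the barrier in electronic energy above the reactant at its lowest located minimum at ωB97M-V/def2-TZVP//B3LYP-D3(BJ)/def2-SVP in the gas phase of the E-alkene path lies 3.0 kcal/mol below that of the Z-alkene path. For the fork itself, the E-alkene path is favoured over the Z-alkene path, of the paths computed.

Next, look at the two transition states themselves. For what comes now, the bond orders are of Wiberg's kind, in the IAO basis and the charges are IAO charges, at B3LYP-D3(BJ)/def2-SVP. The two paths are about the same in the C3-C5 distance, the charge on C3 and the charge on C5, all at the transition state. The position along the path is where the two part: the E-alkene transition state is central, while the Z-alkene transition state is late.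

Now turn to the far end of each path. For the two products, the reaction energy in electronic energy between the separate, relaxed molecules of the two sides at ωB97M-V/def2-TZVP//B3LYP-D3(BJ)/def2-SVP in the gas phase on the E-alkene path, 6.9 kcal/mol, is lower than that on the Z-alkene path, 8.4 kcal/mol.

One last look at the barriers themselves: the barrier in electronic energy above the reactant at its lowest located minimum at B3LYP-D3(BJ)/def2-SVP in the gas phase on the E-alkene path, 27.8 kcal/mol, is lower than that on the Z-alkene path, 30.8 kcal/mol.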